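In `CC(=O)[N-:7][N+:9](C)=[CH2:1].CO[C:5]#[CH:6]>>CO[C:5]1=[CH:6][N:7](C(C)=O)[N:9](C)[CH2:1]1`, the bonds to be made are C1-C5 and N7-C6, and the multiple bonds to be reduced are C1-N9 and C5-C6.

As drawn, from left to right, this step is a 1,3-dipolar cycloaddition of an azomethine imine to an alkyne.

Does any bond break outright? None does. C1-C5 and N7-C6 are the two new bonds, C1-N9 drops to a single bond, and C5-C6 drops to a double bond.

What does the first molecule bring? `[CH2:1]=[N+:9](C)[N-:7]C(C)=O` is an open chain of three reacting atoms. C1 is a methylene end with two hydrogens, double-bonded to N9. N9 carries a methyl group and a formal positive charge. N7 is joined to N9 by a single bond, carries a formal negative charge and bears an acetyl group. The two ends of this chain are C1 and N7.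

What does the second molecule bring? `[CH:6]#[C:5]OC` is a terminal alkyne with no formal charge. C5 and C6 are its two triply bonded carbons. C5 carries a methoxy group through its oxygen, and C6 carries one hydrogen.

Which end is joined to which? As drawn, C1 is joined to C5, the carbon with the methoxy group, and N7 is joined to C6, the carbon with the hydrogen.

What is new in the product? `CO[C:5]1=[CH:6][N:7](C(C)=O)[N:9](C)[CH2:1]1` has a five-membered ring of C1, C5, C6, N7 and N9, closed by the new bonds C1-C5 and N7-C6. The nitrogen-nitrogen bond is part of this ring, and C5-C6 is its one double bond. N7 and N9 now bear no formal charge, and C1 is a ring methylene. Every atom of both molecules stands in the product, and nothing leaves.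

In this class two molecules meet at the saddle point; level, geometries and harmonic frequencies: B3LYP-D3(BJ)/def2-SVP; ideal gases, 298.15 K, 1 atm each; barriers count from the separated molecules.

The Gibbs free energy of activation is the electronic barrier plus the changes in zero-point energy and thermal enthalpy, plus the entropy term, which is minus the temperature times the change in entropy.

This reaction's barrier: 8.2 kcal/mol in electronic energy, 21.4 kcal/mol in free energy; the correction is +13.2 kcal/mol.

By itself the entropy term is +12.8 kcal/mol: two molecules that moved freely are one unit at the saddle point, and that motion is now vibration.

In the 54 reactions counted for this class the median correction is +13.2 kcal/mol, four in five from +11.7 kcal/mol to +15.0 kcal/mol; here it lies inside that range.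

Adding 13.2 kcal/mol to the electronic barrier of each of these reactions gave the one in free energy to within 1.8 kcal/mol in at least four cases in five: the margin to keep.

For this reaction the sum is 21.4 kcal/mol, the computed barrier 21.4 kcal/mol: a gap of 0.0 kcal/mol, inside the margin.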